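`C/[N+:7]([CH2-:5])=[CH:9]\C#N.CO[C:2]#[C:3]C`

Two bonds have to be made here, C9-C3 and C5-C2, and as drawn no bond has to break outright. C3-C2 also changes: it is drawn as a triple bond in the alkyne and as a double bond in the ring, while N7-C9 goes from a double bond to a single bond.

Now the two partners, as a chemist would sketch them. One is `C/[N+:7]([CH2-:5])=[CH:9]\C#N`. Its C5 is a methylene end with a formal negative charge, bonded to N7, which carries the formal positive charge and a methyl group. N7 is doubly bonded to C9, and C9 holds a hydrogen and the cyano group. The other partner is `CO[C:2]#[C:3]C`, an alkyne with a methoxy group on C2 and a methyl group on C3.

As drawn, from left to right, this step is a 1,3-dipolar cycloaddition of an azomethine ylide to an alkyne.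

The drawn product, `CO[C:2]1=[C:3](C)[C@H:9](C#N)[N:7](C)[CH2:5]1`, is built on a ring of five atoms, one nitrogen and four carbons. Walking round it you meet C2, C3, C9, N7 and C5, and then you are back at C2. The methoxy carbon C2 ends up bonded to the methylene carbon C5. C3, with its methyl group, ends up bonded to C9, which keeps its cyano group and its hydrogen and is now a stereocentre.

For anyone planning to make this ring, the open questions are plain. How high is the barrier on the way from the two partners to the ring? Where along the path does the transition state lie? Do C9-C3 and C5-C2 change together, or one after the other? And is there a stop on the way, or one unbroken path?

To follow the reaction I want two rulers on the molecule: the length of each new bond and its bond order. Bond orders are Wiberg bond orders in the IAO basis and charges are IAO charges. For the energies, the level is B3LYP-D3(BJ)/def2-SVP in the gas phase and the energies are given in electronic energy, unless something else is named; a barrier is counted from the complex of the two partners.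

Take the two carbon pairs, C9 with C3 and C5 with C2, and read off what separates each pair. 1% into the stretch of the path in which the bonds change, the electronic energy at B3LYP-D3(BJ)/def2-SVP in the gas phase stands at 4.5 kcal/mol above the complex of the two partners; C9-C3 is 2.89 Å long (bond order 0.04), C5-C2 is 2.67 Å long (0.06).

Next comes the top of the climb, and the place where it stands on the path. The transition state lies at 26% of the stretch of the path in which the bonds change. Judged by how far the bond changes have come, the transition state is early.

What does it cost to get over that top? The calculation finds a barrier of 7.4 kcal/mol in electronic energy above the complex of the two partners at B3LYP-D3(BJ)/def2-SVP in the gas phase. Beside it stands a barrier of 8.6 kcal/mol in electronic energy above the complex of the two partners at ωB97M-V/def2-TZVP//B3LYP-D3(BJ)/def2-SVP in the gas phase.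

Now the timing of the two new bonds, each read by its own mark on the path. Here C9-C3 reaches half of its change at 55% of the stretch of the path in which the bonds change, and C5-C2 reaches half of its change at 42% of that stretch.

Is there a stop along the way? In the calculation, the path has a single stage.

Now to the other side of the transition state, and the same two carbon pairs.

49% into the stretch of the path in which the bonds change, the electronic energy at B3LYP-D3(BJ)/def2-SVP in the gas phase stands at 1.1 kcal/mol below the complex of the two partners; C9-C3 is 2.43 Å long (bond order 0.41), C5-C2 is 1.93 Å long (0.63). The point at 49% of that stretch is not the path's end: its energy stands 71.3 kcal/mol above the minimum at the product end of the path. The step as a whole comes with a -72.4 kcal/mol reaction energy in electronic energy between the minima at the two ends of the path at B3LYP-D3(BJ)/def2-SVP in the gas phase.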